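`[H]/[N:2]=[CH:9]/[CH2:3][C:6](N)(O)[OH:4]`

Student: When a barrier for this fragmentation is quoted, how much does the number depend on the level that stands beside it?

Tutor: Start with the ring of atoms in which the bonds change. At the saddle point the reacting atoms form a ring of six: N2, C9, C3, C6, O4 and the hydrogen H4. Now read the step from the structures. The reactant is `[H]/[N:2]=[CH:9]/[CH2:3][C:6](N)(O)[OH:4]`. The imine nitrogen N2 is doubly bonded to C9, C9 carries the methylene carbon C3, and C3 is joined to C6, a carbon that also bears an amino group and two hydroxyl groups. One of those hydroxyl groups is O4 with H4. The whole reaction is `[H]/[N:2]=[CH:9]/[CH2:3][C:6](N)(O)[OH:4]>>N[C:6](O)=[O:4].[NH2:2][CH:9]=[CH2:3]`.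

Go round the ring bond by bond. N2-H4 forms. O4-H4 breaks. C6-C3 breaks, and the molecule comes apart into two fragments. C6-O4 rises to a double bond, which gives `NC(=O)O`. C3-C9 rises to a double bond, and C9-N2 drops to a single bond, which gives `C=CN`. Six bonds change, all in the same step.

The saddle point and the minima on both sides of it were optimised at B3LYP-D3(BJ)/def2-SVP in the gas phase. The other levels are single points on those geometries. That leaves your question in sharper form. What does the dispersion term do to the barrier? What does the change to M06-2X/def2-TZVP do to it? And how high is the barrier at each level?

A convention comes before any energy: energies are given in electronic energy at B3LYP-D3(BJ)/def2-SVP in the gas phase, unless something else is named, and a barrier is counted from the minimum at the reactant end of the path.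

Take the shifts before the barriers. For the dispersion term, the calculation gives a clear statement: at B3LYP-D3(BJ)/def2-SVP, in electronic energy, the D3(BJ) dispersion term moves the barrier, counted from the minimum at the reactant end of the path, by 0.1 kcal/mol, which counts as about the same. For the other change of level, set against B3LYP-D3(BJ)/def2-SVP, M06-2X/def2-TZVP//B3LYP-D3(BJ)/def2-SVP raises the barrier, counted from the minimum at the reactant end of the path, by 4.3 kcal/mol, both in electronic energy in the gas phase.

Now the barriers themselves, as the calculation gives them: on the geometries optimised at B3LYP-D3(BJ)/def2-SVP, the saddle point's and those of the minima on both sides, the barrier in electronic energy above the minimum at the reactant end of the path in the gas phase comes to 23.3 kcal/mol at B3LYP-D3(BJ)/def2-SVP, 23.5 kcal/mol at B3LYP/def2-SVP and 27.6 kcal/mol at M06-2X/def2-TZVP.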